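How high is the barrier for this step of yours? Here it is as drawn, with the partners on the left and what they become on the right: `Cc1ccc2nc(Sc3ccc(Cl)cc3)c([CH:5]=[O:1])cc2c1.[RuH:4]1<-2<-3<-4<-5<-6(<-[cH]7[cH]6[cH]5[cH]2[cH]3[cH]47)<-[NH:3](C)CC[O]1>>Cc1ccc2nc(Sc3ccc(Cl)cc3)c([CH2:5][OH:1])cc2c1.[Ru:4]<-1<-2<-3<-4<-56(<-[cH]7[cH]5[cH]1[cH]2[cH]3[cH]74)[O]CC[N:3]6C`

The step is the reduction of a carbonyl group by a ruthenium hydride and the amine bound beside it. Arrows mark ligand atoms that lend electrons to the metal, and arrows from neighbouring carbons stand for one side-on hold. Let us begin with the left side, where the organic partner is a quinoline with a methyl group on its benzo ring. On its pyridine ring, an aldehyde, with C5 double-bonded to O1, sits beside a sulfur link to a para-chlorophenyl group. The source of both geometries and energies is OrbMol v2, which is a neural network potential. The metal partner is built around Ru4. The ligands on Ru4 at the start include benzene and an amino alkoxide. Ru4 also holds H4 directly, and N3 of the amine carries H3 and a methyl group. On the right, the aldehyde has become a primary alcohol, and the metal keeps its ring ligand and its chelate. As the drawing has it, C5-H4 and O1-H3 form, and Ru4-H4 and N3-H3 break.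

The drawing leaves several things open. Do the partners sit apart or together? How do they lie against each other? How far has each hydrogen travelled at the saddle point? Do both hydrogens go in one go, or does one go first? Does the step end above or below its start?

Take the partners first. The two molecules make up a single complex at the start and at the end. In the arrangement computed, the aromatic ring on C5 faces the ring ligand of Ru4. No bond lengths are given for the start and the end, as too few were checked.

Follow the hydride now. C5-H4 comes to 1.20 Å in the transition structure, and at the transition state Ru4-H4 is 2.03 Å. At the transition state the angle Ru4-H4-C5 comes to 143°. Then follow the proton. N3-H3 is 1.12 Å in the transition structure, and O1-H3 is 1.43 Å in the transition structure. At the transition state the angle N3-H3-O1 comes to 167°. For the heavy atoms, O1-C5 stands at 1.32 Å at the saddle point, and Ru4-N3 is 2.11 Å at the saddle. At the saddle point the hydride lies nearer to carbon than to the metal but still bridges both, and the proton is on the move. A stop on the way, at an ion pair in which only the hydride has moved, is not ruled out by this method, and it would mean a second saddle point.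

Now for the energies. OrbMol v2 imitates ωB97M-V/def2-TZVPD, and a small network taught at this level on like steps corrected the electronic energies. Electronic energies contain no zero-point energy, while a hydrogen moves in this step. Barriers are counted from the starting minimum, in gas-phase electronic energy. The answer to the opening question is an activation barrier of 10.4 kcal/mol. One arrangement and conformer of the partners was followed, and a lower one may exist. The step ends 2.9 kcal/mol below its start, which leaves 13.3 kcal/mol for the reverse step. This is one step of the cycle, from a complex taken as formed.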